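Let us look at what sits around the reacting atoms: `COC(=O)c1ccc([C:2](/[CH:1]=[CH:8]\[CH3:3])=[O:6])cc1>>COC(=O)c1ccc(/[C:2](=[CH:1]/[CH:8]=[CH2:3])[OH:6])cc1`. On the left, C2 carries the carbonyl oxygen O6 and a benzene ring with a methyl ester group in the para position. On its other side C2 is joined to C1, C1 is doubly bonded to C8, and C8 bears the methyl carbon C3, which holds H3. C3 stands cis to the carbonyl group across C8-C1. On the right, the former H3 sits on O6, C2 bears a hydroxyl group, and C3 is a terminal methylene. So H3-C3 breaks and H3-O6 forms. C3-C8 rises to a double bond and C1-C2 rises to a double bond, while C8-C1 drops to a single bond and C2-O6 drops to a single bond.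

The step drawn here, read from left to right, is a [1,5] sigmatropic shift of hydrogen from a methyl group, cis to the carbonyl group, to the oxygen of an enone or enal, giving a dienol.

The forecaster reasoned that the cis arrangement should bring C3 and O6 close enough for H3 to pass between them in a single cyclic transition state. The forecaster thought that the polar carbonyl and the lone pairs of O6 should ease the partial proton transfer. The forecaster reasoned that the aryl ring with its para ester group should make O6 a little less basic and raise the barrier a touch. The forecaster judged that H3-C3 should be a plain methyl bond with only allylic weakening to ease its breaking. For the overall step, a ketone should lie below its enol tautomer. The forecaster argued that the carbon-oxygen double bond lost should be worth more than the conjugation gained in the extended diene, so the step should cost energy.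

Now we want energies on the board. Unless the sentence names something else, read every energy as electronic energy at ωB97M-V/def2-TZVP on geometries from B3LYP-D3(BJ)/def2-SVP in the gas phase and every barrier as measured from the reactant at its lowest located minimum.

For the climb to the saddle point, the calculation finds a 30.1 kcal/mol barrier at ωB97M-V/def2-TZVP//B3LYP-D3(BJ)/def2-SVP in the gas phase, in electronic energy, above the reactant at its lowest located minimum. The blind forecast of 33.0 kcal/mol for the barrier in electronic energy above the reactant at its lowest located minimum at ωB97M-V/def2-TZVP//B3LYP-D3(BJ)/def2-SVP in the gas phase proved 2.9 kcal/mol too high.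

Next we set the levels side by side: keeping the structures of the saddle point and of the minima on both sides as B3LYP-D3(BJ)/def2-SVP gave them, the barrier in electronic energy above the reactant at its lowest located minimum in the gas phase is 27.1 kcal/mol at B3LYP-D3(BJ)/def2-SVP, 32.0 kcal/mol at M06-2X/6-31G(d), 29.5 kcal/mol at ωB97X-D/def2-SVP and 30.1 kcal/mol at ωB97M-V/def2-TZVP. We mark the first shift on the board: from B3LYP-D3(BJ)/def2-SVP to M06-2X/6-31G(d)//B3LYP-D3(BJ)/def2-SVP the barrier, counted from the reactant at its lowest located minimum, rises by 4.9 kcal/mol; both barriers are in electronic energy in the gas phase. Beside that we note that from B3LYP-D3(BJ)/def2-SVP to ωB97X-D/def2-SVP//B3LYP-D3(BJ)/def2-SVP the barrier, counted from the reactant at its lowest located minimum, rises by 2.4 kcal/mol; both barriers are in electronic energy in the gas phase.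

Where does the step lead? The path ends with a reaction energy of 9.4 kcal/mol at ωB97M-V/def2-TZVP//B3LYP-D3(BJ)/def2-SVP in the gas phase, in electronic energy, between the minima at the two ends of the path. Beside it stands a reaction energy of 9.5 kcal/mol at B3LYP-D3(BJ)/def2-SVP in the gas phase, in electronic energy, between the minima at the two ends of the path. We also write down a reaction energy of 9.3 kcal/mol at ωB97M-V/def2-TZVP//B3LYP-D3(BJ)/def2-SVP in the gas phase, in electronic energy, between the reactant and the product, each at its lowest located minimum. The blind forecast of 11.0 kcal/mol for the reaction energy in electronic energy between the reactant and the product, each at its lowest located minimum at ωB97M-V/def2-TZVP//B3LYP-D3(BJ)/def2-SVP in the gas phase proved 1.7 kcal/mol too high, which counts as a hit.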